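`COc1cccc([C@@H:6]2[CH:2]=[CH:9][CH2:7][S@:3](=O)[O:5]2)c1`

You have two bonds to break in this step, C7-S3 and C6-O5, and both of them belong to one ring. Write the reaction down and keep its labels in front of you: `COc1cccc([C@@H:6]2[CH:2]=[CH:9][CH2:7][S@:3](=O)[O:5]2)c1>>COc1cccc(/[CH:6]=[CH:2]/[CH:9]=[CH2:7])c1.O=[S:3]=[O:5]`. What kind of step is this? As drawn, from left to right, this step is a retro-hetero-Diels-Alder loss of sulfur dioxide from a sultine to a diene.

Now read the left side with me. The ring has six atoms: C6, C2, C9, C7, S3 and O5. C6 carries a hydrogen and the benzene ring with its methoxy group, and it is bonded to O5. C7 is a methylene carbon, bonded to S3. S3 stands between C7 and O5 and also holds another oxygen through a double bond. Both C6 and S3 are drawn as stereocentres. The ring's one carbon-carbon double bond is C9-C2.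

Then read the right side. With C7-S3 and C6-O5 broken, the sulfur and both its oxygens leave as one small molecule, sulfur dioxide. The four carbons C6, C2, C9 and C7 stay joined as a chain, and the benzene ring stays on C6. In that chain C9-C2 drops to a single bond, while C7-C9 rises to a double bond and C2-C6 rises to a double bond. On the sulfur side, O5-S3 rises to a double bond.

That is all the drawing can tell you, and numbers need a convention. Unless something else is named, an energy here is an electronic energy at B3LYP-D3(BJ)/def2-SVP in the gas phase, and a barrier is counted from the minimum at the reactant end of the path. Bond orders are Wiberg bond orders in the IAO basis.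

On the path, watch the pairs C7-S3 and C6-O5. In the calculation, 27% into the stretch of the path in which the bonds change, the electronic energy at B3LYP-D3(BJ)/def2-SVP in the gas phase stands at 13.8 kcal/mol above the minimum at the reactant end of the path; C7-S3 is 2.08 Å long (bond order 0.62), C6-O5 is 1.78 Å long (0.61).

Where does the transition state lie? The transition state comes at 40% of the stretch of the path in which the bonds change. How high does the climb go? The calculation gives a barrier of 16.1 kcal/mol in electronic energy above the minimum at the reactant end of the path at B3LYP-D3(BJ)/def2-SVP in the gas phase. Beside it stands a barrier of 19.5 kcal/mol in electronic energy above the minimum at the reactant end of the path at ωB97M-V/def2-TZVP//B3LYP-D3(BJ)/def2-SVP in the gas phase. How far have the bond changes come at that point? Judged by how far the bond changes have come, the transition state is central. The path has a single stage. The reacting atoms at the transition state form a ring of six atoms, and the shape is endo.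

Now turn to C7 and C6, the two carbons parting from S3 and O5. In the computed path, 97% into the stretch of the path in which the bonds change, the electronic energy at B3LYP-D3(BJ)/def2-SVP in the gas phase stands at 6.8 kcal/mol above the minimum at the reactant end of the path; C7-S3 is 2.75 Å long (bond order 0.10), C6-O5 is 2.56 Å long (0.05). At 97% of that stretch the path is not yet at its end: the energy there lies 2.3 kcal/mol above the minimum at the product end of the path. For the whole step you get a reaction energy in electronic energy between the minima at the two ends of the path at B3LYP-D3(BJ)/def2-SVP in the gas phase that comes to 4.5 kcal/mol.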